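`COC(=O)C[N:8]=[N+:6]=[N-:2].c1coc([C:1]#[CH:7])n1>>COC(=O)C[n:8]1[n:6][n:2][c:1](-c2ncco2)[cH:7]1`

`COC(=O)C[N:8]=[N+:6]=[N-:2].c1cc([C:1]#[CH:7])ccn1>>COC(=O)C[n:8]1[n:6][n:2][c:1](-c2ccncc2)[cH:7]1`

The pair shown is made of two reactions of a single class: from left to right as drawn, a 1,3-dipolar cycloaddition of an azide to an alkyne each time.

Same in both: the azide, a chain N8, N6, N2 with N8 carrying the methylene and the methyl ester, and the alkyne unit of C1 and C7, with a hydrogen on C7. Left-hand side, each time: two separate molecules, that azide and a terminal alkyne. Right-hand side, each time: one molecule, holding a new five-membered ring made of N8, N6, N2, C1 and C7. Two bonds form to close that ring: N8-C7 and N2-C1. No bonded pair of atoms on the left-hand side comes apart. What's gone is how those pairs are drawn: the double bonds of the azide chain, N6-N2 among them, and the triple bond C7-C1. All these atoms are ring atoms on the right-hand side. The formal charges on N6 and N2 are gone as well.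

One group differs, and it sits directly on C1, an atom whose bonds change. In the oxazol-2-yl member it is a five-membered ring attached through the carbon flanked by the ring oxygen and the ring nitrogen. In the 4-pyridyl member it is a six-membered ring attached through the carbon across the ring from its nitrogen. On the left-hand side that group hangs on the alkyne carbon C1; on the right-hand side it hangs on the ring carbon C1, which is bonded to N2 and C7.

Lower means more negative or less positive, and a lower member is named only where the two differ by more than 1.0 kcal/mol; right-hand side less left-hand side, taken between the separate, relaxed molecules of the two sides: that is either member's reaction energy; reactants and products keep their gas-phase structures, and the solvent model is applied to these in a single-point calculation; neither the kind of energy nor the level changes: each number is an electronic reaction energy at B3LYP-D3(BJ)/def2-SVP.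

For the reaction energy in the gas phase the calculation returns -77.6 kcal/mol for the oxazol-2-yl member and -76.5 kcal/mol for the 4-pyridyl member; the difference comes to 1.1 kcal/mol, and the lower value belongs to the oxazol-2-yl member.

In a conductor-like polarizable continuum model of acetonitrile, -78.9 kcal/mol is computed as the reaction energy of the oxazol-2-yl member, -78.0 kcal/mol as that of the 4-pyridyl member, 0.9 kcal/mol from each other: no lower member is named.

The difference, the 4-pyridyl member's reaction energy less the oxazol-2-yl member's, is itself a reaction energy: that of a formal exchange, the 4-pyridyl member's reaction run forwards and the oxazol-2-yl member's run backwards.

As the medium changes, the oxazol-2-yl member's reaction energy shifts by -1.3 kcal/mol, the 4-pyridyl member's by -1.5 kcal/mol; the difference reads +1.1 kcal/mol in the gas phase and +0.9 kcal/mol in the conductor-like model of acetonitrile and so changes by 0.2 kcal/mol.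

The count for this class covers 420 pairs built from 327 reactions: by size, reaction energies shift by 1.2 kcal/mol in the median and differences change by 0.4 kcal/mol; eight in ten differences change by no more than 1.0 kcal/mol; 264 pairs can be ranked in the gas phase, and in the conductor-like model of acetonitrile the ranking is unchanged in 215, reversed in 1 and lost, as too close, in 48; that count includes this pair.

On a further pair from this class, take the difference as it stands in the gas phase and use that value in the conductor-like model of acetonitrile: eight pairs out of ten stay within 1.0 kcal/mol; the ranking is kept in 215 of 264 ranked pairs; the 0.4 kcal/mol of a difference compares with 1.2 kcal/mol for a reaction energy on its own: at least double; the accuracy of the continuum model is not what these counts test.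

This pair: a change of 0.2 kcal/mol in the difference, within the 1.0 kcal/mol that covers eight pairs in ten; and a ranking is possible in the gas phase (the oxazol-2-yl member lower) but not in the conductor-like model of acetonitrile.

How often such an estimate holds was counted on some computed cases of the class; for further cases it may hold less often.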